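The forecaster thought of an ene-like group transfer on seeing the structures. It pictured one concerted move through a cyclic arrangement.

I set out the atoms myself. Partner A is `[CH2:4]=[C:7](C)[NH:1]N`, which bears N1, C4, H1 and C7, and partner B is `[CH2:8]=[O:2]`, which bears O2 and C8. In partner A, C4 is a methylene end, double-bonded to C7. C7 also carries a methyl group and N1. N1 carries H1 and an amino group. In partner B, C8 is double-bonded to O2. Now I do the bookkeeping. Two bonds form: C8-H1 and C4-O2. One bond breaks: N1-H1. H1 moves from N1 to C8. C7-N1 rises to a double bond. C4-C7 drops to a single bond. C8-O2 drops to a single bond. The reacting atoms make a ring of six atoms: N1, H1, C8, O2, C4 and C7. In the product, O2 links C4 to C8, and C8 has become a methyl group.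

What did the forecaster make of this? The forecaster reasoned that the polarity would be mismatched for a smooth process. H1 should be protic, and it would have to land on C8, where a hydride would normally arrive. C4 should be nucleophilic, yet it would have to bond to O2, which should itself be a nucleophilic end. The forecaster argued that the lone pair on N1 would push electron density toward C4, and that this would help nothing. The forecaster expected every bond change to run against the natural charge flow, and it expected a barrier above that of typical ene reactions.

At the saddle point H1 should sit between N1 and C8. The forecaster expected N1-H1 to be noticeably stretched and C8-H1 to be still long, as in other hydrogen transfers to carbon. The forecaster reasoned that bond breaking and bond making would be comparably progressed, and it guessed a central transition state.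

Now I go to the calculation. Along the path the bonds change in one stage. The saddle point carries a single imaginary frequency of 1343i cm-1. I take that mode apart, one bond at a time. Of the stretching of the three forming and breaking bonds in the imaginary mode, N1-H1 makes up 49%. Of the stretching of the three forming and breaking bonds in the imaginary mode, C8-H1 makes up 50%. Of the stretching of the three forming and breaking bonds in the imaginary mode, C4-O2 makes up 1%.

Next come the lengths, and I start with the bond that breaks. The optimised structures have N1-H1 at 1.02 Å at the reactant end of the path and N1-H1 at 1.30 Å at the transition state. The forecast of 1.28 Å for N1-H1 was 0.02 Å too short, which counts as a hit.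

I turn to the new bond at H1, beginning at the far end of the path. There I find C8-H1 at 1.11 Å at the product end of the path. The saddle point has C8-H1 at 1.35 Å at the transition state. The forecast of 1.40 Å for C8-H1 was 0.05 Å too long, which counts as a hit.

One forming bond remains. The calculation has C4-O2 at 2.03 Å and C4-O2 at 1.41 Å at the product end of the path.

How far have the bonds come? I fix the terms here: by bond order is meant the Wiberg bond order in the IAO basis, by charge the IAO charge. The three bonds whose order only shifts come along with C7-N1 with a bond order of 1.31 at the transition state, C4-C7 with a bond order of 1.46 and C8-O2 with a bond order of 1.39. For the other three, I take each in turn. C8-H1 stands at 47% of its change in bond order. C4-O2 stands at 39% of its change in bond order. N1-H1 stands at 49% of its change in bond order. The three forming and breaking bonds have made 45% of their change in bond order on average. On the look of the saddle point, the blind forecast that the transition state would be central holds: this is a central transition state.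

Where does the charge go? Partner A has given up 0.32 e of charge at the transition state. Partner B has taken up 0.32 e of charge at the transition state. On C8 I find a charge of 0.15 e on C8 at the reactant end of the path and a charge of -0.11 e on C8 at the transition state.

For the orbitals I begin with partner A, which has the HOMO of partner A at -5.3 eV at B3LYP-D3(BJ)/def2-SVP and the LUMO of partner A at 1.0 eV at B3LYP-D3(BJ)/def2-SVP. Partner B has the HOMO of partner B at -7.4 eV at B3LYP-D3(BJ)/def2-SVP and the LUMO of partner B at -1.3 eV at B3LYP-D3(BJ)/def2-SVP. Which pairing stands closer? The gap from the HOMO of partner B to the LUMO of partner A at B3LYP-D3(BJ)/def2-SVP, 8.4 eV, is larger than the gap from the HOMO of partner A to the LUMO of partner B at B3LYP-D3(BJ)/def2-SVP, 4.1 eV.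

Now I turn to the cost. Energies are given in electronic energy at B3LYP-D3(BJ)/def2-SVP in the gas phase, unless something else is named, and a barrier is counted from the complex of the two partners. Each partner pays to reach its shape at the saddle point. The electronic distortion energy of partner B at B3LYP-D3(BJ)/def2-SVP in the gas phase, 13.7 kcal/mol, is smaller than that of partner A, 41.4 kcal/mol. Against that stands an electronic interaction energy of -23.0 kcal/mol between the two distorted partners at the transition state at B3LYP-D3(BJ)/def2-SVP in the gas phase. The step as a whole has a reaction energy in electronic energy between the minima at the two ends of the path at B3LYP-D3(BJ)/def2-SVP in the gas phase that comes to -18.3 kcal/mol.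

How high is the climb? I take the figures one by one. One functional gives a barrier of 42.2 kcal/mol in electronic energy above the complex of the two partners at ωB97M-V/def2-TZVP//B3LYP-D3(BJ)/def2-SVP in the gas phase. A second gives a barrier of 41.6 kcal/mol in electronic energy above the complex of the two partners at M06-2X/def2-TZVP//B3LYP-D3(BJ)/def2-SVP in the gas phase. The geometry's own functional gives a barrier of 33.9 kcal/mol in electronic energy above the complex of the two partners at B3LYP-D3(BJ)/def2-SVP in the gas phase. The blind forecast of 42.0 kcal/mol for the barrier in electronic energy above the complex of the two partners at B3LYP-D3(BJ)/def2-SVP in the gas phase was 8.1 kcal/mol too high.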